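Look first at what sits on the atoms that will react in `Clc1ccc([N:3]=[N+:7]=[N-:6])cc1` and `CCO[C:4](C)=[CH2:5]`. N3 carries the chlorophenyl ring, N7 stands in the middle of the nitrogen chain, and N6 at its end has no substituent at all. On the other molecule, C4 bears an ethoxy group and a methyl group, while C5 is a bare methylene end. How can these two meet? Each nitrogen end can bond to either carbon, and each pairing closes a ring of five atoms. The path called substituted carbon at substituted nitrogen forms N3-C4 and N6-C5, and you can write it as `Clc1ccc([N:3]=[N+:7]=[N-:6])cc1.CCO[C:4](C)=[CH2:5]>>CCO[C@@:4]1(C)[N:3](c2ccc(Cl)cc2)[N:7]=[N:6][CH2:5]1`. The path called substituted carbon at terminal nitrogen forms N3-C5 and N6-C4, and it ends in `CCO[C@@:4]1(C)[CH2:5][N:3](c2ccc(Cl)cc2)[N:7]=[N:6]1`. On both paths C4-C5 drops to a single bond and N3-N7 drops to a single bond. The fork, then, lies in which carbon goes to which nitrogen.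

What would you expect from the drawing alone, with no computer at hand? The forecaster reasoned that the ethoxy group would push electron density toward C5. It reasoned that C5 would be the nucleophilic end of the alkene. The forecaster thought that the oxygen and the methyl group would help C4 carry positive character. On the nitrogen side, the forecaster judged that N6 would be the electrophilic end and that N3 would act as the nucleophilic one. The natural pairing should bring C5 onto N6 and N3 onto C4. The forecaster argued that the other pairing would set C5 onto the least electrophilic nitrogen and would put N6 on the carbon carrying both groups. The forecaster expected that the path called substituted carbon at substituted nitrogen would have the lower barrier. The forecaster guessed a definite size for the gap between the two barriers as well.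

Turn now to the calculation: here the level is ωB97M-V/def2-TZVP//B3LYP-D3(BJ)/def2-SVP in the gas phase, energies are told in electronic energy and a barrier is measured from the separated molecules, save where something else is named. The blind forecast that the substituted carbon at substituted nitrogen path would have the lower barrier holds: the barrier in electronic energy above the separated molecules at ωB97M-V/def2-TZVP//B3LYP-D3(BJ)/def2-SVP in the gas phase on the substituted carbon at terminal nitrogen path, 26.5 kcal/mol, is higher than that on the substituted carbon at substituted nitrogen path, 20.3 kcal/mol. As for the size of the gap, the blind forecast of 4.0 kcal/mol for the gap by which the substituted carbon at substituted nitrogen path would lie below the other, both barriers taken in electronic energy above the separated molecules at ωB97M-V/def2-TZVP//B3LYP-D3(BJ)/def2-SVP in the gas phase, came out 2.2 kcal/mol too small.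

Where does that leave the two paths? The substituted carbon at substituted nitrogen path is favoured over the substituted carbon at terminal nitrogen path, of the paths computed: the barrier in electronic energy above the separated molecules at ωB97M-V/def2-TZVP//B3LYP-D3(BJ)/def2-SVP in the gas phase of the substituted carbon at terminal nitrogen path lies 6.2 kcal/mol above that of the substituted carbon at substituted nitrogen path. There is a second pair of barriers to read. The barrier in electronic energy above the separated molecules at B3LYP-D3(BJ)/def2-SVP in the gas phase on the substituted carbon at substituted nitrogen path, 12.4 kcal/mol, is lower than that on the substituted carbon at terminal nitrogen path, 19.5 kcal/mol. And what about the products of the two paths? The reaction energy in electronic energy between the separate, relaxed molecules of the two sides at ωB97M-V/def2-TZVP//B3LYP-D3(BJ)/def2-SVP in the gas phase on the substituted carbon at terminal nitrogen path, -28.3 kcal/mol, is higher than that on the substituted carbon at substituted nitrogen path, -30.7 kcal/mol.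

Now go to the saddle points themselves. Before you read how far any bond has come, fix the terms: by bond order is meant the Wiberg bond order in the IAO basis, by charge the IAO charge, at B3LYP-D3(BJ)/def2-SVP. How far along the path do the two saddle points stand? The transition state is early in both paths. And the two new bonds on each path, how much of their change have they made? The mean share of their change in bond order that the two forming bonds have made at the transition state of the substituted carbon at substituted nitrogen path, 33%, and that at the transition state of the substituted carbon at terminal nitrogen path, 34%, are about the same. How evenly does each pair of forming bonds advance? The synchronicity at the transition state of the substituted carbon at terminal nitrogen path, 0.99, is larger than that at the transition state of the substituted carbon at substituted nitrogen path, 0.68. Which bond has moved on at the saddle point that joins N3 to C4? N6-C5 is further along than N3-C4 at the transition state of the substituted carbon at substituted nitrogen path.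

Now the charges, atom by atom. Start with the unsubstituted end of the nitrogen chain: the charge on N6 at the transition state of the substituted carbon at substituted nitrogen path, -0.17 e, is more positive than that at the transition state of the substituted carbon at terminal nitrogen path, -0.20 e. Look next at the carbon ends, with C4 with a charge of 0.28 e at the transition state of the substituted carbon at substituted nitrogen path and C5 with a charge of -0.35 e. The other path shows C4 with a charge of 0.21 e at the transition state of the substituted carbon at terminal nitrogen path and C5 with a charge of -0.28 e. That leaves the nitrogen bearing the ring: the charge on N3 at the transition state of the substituted carbon at terminal nitrogen path, -0.17 e, is more positive than that at the transition state of the substituted carbon at substituted nitrogen path, -0.24 e. Does the charge on N3 at the transition state go along with the barrier?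

In this pair the lower barrier in electronic energy above the separated molecules at ωB97M-V/def2-TZVP//B3LYP-D3(BJ)/def2-SVP in the gas phase goes with the more negative charge on N3 at the transition state.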